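The forecaster's first thought was that a methylene end should lead the attack. Write down what it was looking at: `Fc1ccc([C:6]#[N+:3][CH2-:7])cc1.c1ccc([C:4]#[CH:8])nc1>>Fc1ccc([C:6]2=[N:3][CH2:7][CH:8]=[C:4]2c2ccccn2)cc1`. As drawn, from left to right, this step is a 1,3-dipolar cycloaddition of a nitrile ylide to an alkyne. Partner A is `[CH2-:7][N+:3]#[C:6]c1ccc(F)cc1`, which bears N3, C6 and C7, and partner B is `[CH:8]#[C:4]c1ccccn1`, which bears C4 and C8.

Now read the drawing with me. In partner A, N3 is bonded to C6 and to C7. C6 carries the fluorinated benzene ring, and C7 is the methylene end. N3 has a formal plus charge and C7 a formal minus charge. In partner B, C4 carries the pyridine ring and C8 carries only a hydrogen. Which bonds must form? You can see two of them, C6-C4 and C7-C8. The product contains a five-membered ring.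

How did the forecaster get from this drawing to its guesses? The forecaster reasoned that partner A was a strongly nucleophilic dipole and, probably mistakenly, that its high-lying occupied orbital sat mostly on C7; in a nitrile ylide of this kind the larger coefficient is usually placed on the nitrile carbon, C6. It argued that the pyridine ring would withdraw electron density from the alkyne. It expected that ring to pull the largest coefficient of the unoccupied orbital onto C8. The forecaster also pictured C8 as the open end of the alkyne. On both counts, C7-C8 should be much shorter than C6-C4 at the transition state, the forecaster concluded. What about the energy? The forecaster expected a small orbital gap because the dipole seemed electron-rich and the alkyne activated. From that gap it reasoned its way to a figure for the barrier above the complex. Last, the forecaster concluded that so exothermic a reaction would have an early transition state.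

Now turn to the calculation, and begin with the path itself: the path runs in one stage. How far apart are the reacting carbons at the saddle point? The optimised structure has C6-C4 at 2.53 Å at the transition state. The forecast of 2.60 Å for C6-C4 is 0.07 Å longer than the calculated value and counts as a hit. And the other pair of carbons? Here the calculation finds C7-C8 at 2.43 Å. The forecast of 2.20 Å for C7-C8 is 0.23 Å shorter than the calculated value. For comparison, the finished ring carries C6-C4 at 1.50 Å at the product end of the path and C7-C8 at 1.50 Å.

You also need a measure of bonding, and the bond orders are of Wiberg's kind, in the IAO basis and the charges are IAO charges, at B3LYP-D3(BJ)/def2-SVP. How far have the forming bonds come? The saddle point shows a C6-C4 bond order of 0.13 at the transition state and a C7-C8 bond order of 0.23. C6-C4 has made 13% of its change in bond order, and C7-C8 has made 22% of its change in bond order. The two forming bonds have made 18% of their change in bond order on average. The pair shows a synchronicity of 0.73 at the transition state. Look also at two bonds of the old skeleton: the same structure has a C4-C8 bond order of 2.60 at the transition state and a C7-N3 bond order of 1.39. So where does the transition state stand on the path? The blind forecast that the transition state would be early holds: the transition state is early.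

What is happening to the charge? Partner A has given up 0.17 e of charge at the transition state, and partner B has taken up 0.17 e of charge at the transition state. Take one atom as an example: the calculation assigns a charge of -0.09 e on C6 at the reactant end of the path and a charge of 0.10 e on C6 at the transition state.

Now we come to energies, and unless something else is named, an energy here is an electronic energy at ωB97M-V/def2-TZVP on geometries from B3LYP-D3(BJ)/def2-SVP in the gas phase and a barrier is counted from the complex of the two partners. Which partner pays to reach the saddle point? The electronic distortion energy of partner A at B3LYP-D3(BJ)/def2-SVP in the gas phase, 13.2 kcal/mol, is larger than that of partner B, 4.6 kcal/mol. Next on the board goes an electronic interaction energy of -15.5 kcal/mol between the two distorted partners at the transition state at B3LYP-D3(BJ)/def2-SVP in the gas phase. And the step as a whole? The calculation arrives at a reaction energy that comes to -89.5 kcal/mol between the minima at the two ends of the path, in electronic energy at ωB97M-V/def2-TZVP//B3LYP-D3(BJ)/def2-SVP in the gas phase.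

So how high is the barrier from the complex? With the saddle point and the minima on both sides kept as optimised at B3LYP-D3(BJ)/def2-SVP, the barrier in electronic energy above the complex of the two partners in the gas phase comes to 10.9 kcal/mol at B3LYP-D3(BJ)/def2-SVP, 9.2 kcal/mol at PBE0-D3(BJ)/def2-SVP, 14.4 kcal/mol at ωB97X-D/6-311+G(d,p), 14.2 kcal/mol at ωB97X-D/def2-TZVP and 13.5 kcal/mol at ωB97M-V/def2-TZVP. The blind forecast of 9.0 kcal/mol for the barrier in electronic energy above the complex of the two partners at ωB97M-V/def2-TZVP//B3LYP-D3(BJ)/def2-SVP in the gas phase lies 4.5 kcal/mol under the calculated value.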